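Notes to self, read the drawing before anything else. Bromo member as drawn: `CC(C)(Br)[C:1]#[CH:9].C[S:6][OH:3]>>CC(C)(Br)/[CH:1]=[CH:9]/[S@@:6](C)=[O:3]`. The alkyne `[CH:9]#[C:1]C(C)(C)Br` has two reacting carbons: C9, the terminal one that carries a hydrogen, and C1, the inner one. C1 is joined to a saturated carbon with two methyl groups, and that carbon also holds the group that changes: a bromine in the bromo member, a 3-chlorophenyl ring in the 3-chlorophenyl member. The changed group therefore sits next to C1, on a neighbour of a reacting atom, and on no reacting atom itself. The other partner, `C[S:6][OH:3]`, is the same in both: S6 carries O3, and O3 carries H3. Two bonds form and one breaks: C1-H3 forms, C9-S6 forms, O3-H3 breaks. The drawn product is `C[S@@:6](=[O:3])/[CH:9]=[CH:1]/C(C)(C)Br`, with the former H3 on C1 and S6 on C9.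

Open questions. What does swapping the group beside C1 do to the barrier? Where does each saddle point put H3 between O3 and C1? Does the terminal carbon, one atom further from the group, show any change at all?

Barrier. Unless something else is named, barriers are counted from the separated molecules and given in electronic energy, in the gas phase, at ωB97M-V/def2-TZVP//B3LYP-D3(BJ)/def2-SVP. In the calculation, going from the 3-chlorophenyl member to the bromo member lowers the barrier in electronic energy above the separated molecules at ωB97M-V/def2-TZVP//B3LYP-D3(BJ)/def2-SVP in the gas phase by 2.7 kcal/mol, from 14.7 kcal/mol to 12.0 kcal/mol.

Now the two transition states, one bond at a time. The group stands beside C1, and the bond to ask about is C1-H3. How long is it in each member? C1-H3 at the transition state of the 3-chlorophenyl member, 1.46 Å, is shorter than that bond at the transition state of the bromo member, 1.57 Å. How far has it come? The bond orders are of Wiberg's kind, in the IAO basis, at B3LYP-D3(BJ)/def2-SVP. On that count, the share of its change in bond order that C1-H3 has made at the transition state of the bromo member, 28%, is smaller than that at the transition state of the 3-chlorophenyl member, 36%.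

H3 starts out on O3. The bond it leaves is O3-H3. O3-H3 at the transition state of the bromo member, 1.10 Å, is shorter than that bond at the transition state of the 3-chlorophenyl member, 1.16 Å, and the share of its change in bond order that O3-H3 has made at the transition state of the bromo member, 29%, is smaller than that at the transition state of the 3-chlorophenyl member, 37%.

Then the terminal carbon and its new bond, C9-S6. C9-S6 at the transition state of the bromo member, 2.29 Å, is shorter than that bond at the transition state of the 3-chlorophenyl member, 2.35 Å. The share of its change in bond order that C9-S6 has made at the transition state of the 3-chlorophenyl member, 47%, and that at the transition state of the bromo member, 51%, are about the same.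

Inside each member, how do the bonds stand against one another? At the transition state of the 3-chlorophenyl member, O3-H3 and C1-H3 are about equally far along. At the transition state of the bromo member, O3-H3 and C1-H3 are about equally far along. C9-S6 is further along than C1-H3 at the transition state of the bromo member, and at the transition state of the bromo member, O3-H3 is less advanced than C9-S6.

Where on the path do the saddle points lie? The transition state is early in both members.

How does the step end? The reaction energy in electronic energy between the separate, relaxed molecules of the two sides at ωB97M-V/def2-TZVP//B3LYP-D3(BJ)/def2-SVP in the gas phase for the 3-chlorophenyl member, -31.3 kcal/mol, is higher than that for the bromo member, -32.9 kcal/mol.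

Does the C1-H3 distance at the transition state go with the barrier here?

In this pair the lower barrier in electronic energy above the separated molecules at ωB97M-V/def2-TZVP//B3LYP-D3(BJ)/def2-SVP in the gas phase goes with the longer C1-H3 distance at the transition state.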